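Exam question: what is the barrier of the step `C/[N+:8]([O-:4])=[CH:1]/C1CC1.C[C:5]#[C:2]C=O>>C[N:8]1[O:4][C:5](C)=[C:2](C=O)[C@@H:1]1C1CC1`, and how does its value vary with the kind of energy and the starting point of the count?

On the first partner, C1 carries a hydrogen and a cyclopropyl group and is double-bonded to N8, which carries a methyl group and O4. On the second partner, the alkyne carbon C2 carries the aldehyde group and the alkyne carbon C5 carries a methyl group. Two bonds form, C1-C2 and O4-C5, and a five-membered ring closes through C1, N8, O4, C5 and C2. C1-N8 drops to a single bond, and C2-C5 drops to a double bond. As drawn, from left to right, this step is a 1,3-dipolar cycloaddition of a nitrone to an alkyne.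

From these structures the forecaster reasoned that the aldehyde group should pull electron density out of the triple bond and lower the empty orbital of the alkyne, and that C1 would attack that orbital. The cyclopropyl group should raise the reactivity of the nitrone slightly, and the methyl group on C5 should slow the step a bit. The forecaster expected two new sigma bonds to pay for the lost pi bonds. It reasoned that the carbon-oxygen bond would be rather weak, and that conjugation of the aldehyde with the new double bond would help.

The level is ωB97M-V/def2-TZVP//B3LYP-D3(BJ)/def2-SVP in the gas phase, the energies are given in electronic energy and a barrier is counted from the separated molecules, unless something else is named. The answer starts from a 6.9 kcal/mol barrier at ωB97M-V/def2-TZVP//B3LYP-D3(BJ)/def2-SVP in the gas phase, in electronic energy, above the separated molecules. The blind forecast of 14.0 kcal/mol for the barrier in electronic energy above the separated molecules at ωB97M-V/def2-TZVP//B3LYP-D3(BJ)/def2-SVP in the gas phase was 7.1 kcal/mol too high.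

Zero-point energy comes next, with an 8.2 kcal/mol barrier at ωB97M-V/def2-TZVP//B3LYP-D3(BJ)/def2-SVP in the gas phase, in electronic energy with zero-point energy, above the separated molecules. The enthalpy entry is a 7.5 kcal/mol barrier at ωB97M-V/def2-TZVP//B3LYP-D3(BJ)/def2-SVP in the gas phase, in enthalpy, above the separated molecules. The step in free energy gives a 21.8 kcal/mol barrier at ωB97M-V/def2-TZVP//B3LYP-D3(BJ)/def2-SVP in the gas phase, in free energy (harmonic, 1 atm), above the separated molecules. Treating the low modes differently gives a 21.8 kcal/mol barrier at ωB97M-V/def2-TZVP//B3LYP-D3(BJ)/def2-SVP in the gas phase, in free energy (low modes after Grimme, 1 atm), above the separated molecules.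

The standard state of a free energy for dissolved species is a concentration of unit molarity for every molecule, in place of a fixed pressure. This convention yields a 19.9 kcal/mol barrier at ωB97M-V/def2-TZVP//B3LYP-D3(BJ)/def2-SVP in the gas phase, in free energy (harmonic, 1 M), above the separated molecules. Its low-mode counterpart is a 19.9 kcal/mol barrier at ωB97M-V/def2-TZVP//B3LYP-D3(BJ)/def2-SVP in the gas phase, in free energy (low modes after Grimme, 1 M), above the separated molecules.

All of these start at the separated molecules. The other zero is the complex of the two partners, the minimum at the reactant end of the path. The climb from there comes out as a 16.5 kcal/mol barrier at ωB97M-V/def2-TZVP//B3LYP-D3(BJ)/def2-SVP in the gas phase, in electronic energy, above the complex of the two partners. The matching free-energy count comes out as an 18.7 kcal/mol barrier at ωB97M-V/def2-TZVP//B3LYP-D3(BJ)/def2-SVP in the gas phase, in free energy (harmonic, 1 M), above the complex of the two partners. Counted from the complex of the two partners the barrier in electronic energy at B3LYP-D3(BJ)/def2-SVP in the gas phase is 13.1 kcal/mol higher than counted from the separated molecules. Keep basis-set superposition in mind: with a double-zeta basis, partners that sit close use each other's basis functions, so the complex and the saddle point both come out a few kcal/mol too low relative to the separated molecules.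

The path ends with a -48.8 kcal/mol reaction energy at ωB97M-V/def2-TZVP//B3LYP-D3(BJ)/def2-SVP in the gas phase, in electronic energy, between the minima at the two ends of the path. The same path also carries a -44.7 kcal/mol reaction energy at B3LYP-D3(BJ)/def2-SVP in the gas phase, in electronic energy, between the minima at the two ends of the path. The separated species show a -57.6 kcal/mol reaction energy at ωB97M-V/def2-TZVP//B3LYP-D3(BJ)/def2-SVP in the gas phase, in electronic energy, between the separate, relaxed molecules of the two sides. The blind forecast of -32.0 kcal/mol for the reaction energy in electronic energy between the separate, relaxed molecules of the two sides at ωB97M-V/def2-TZVP//B3LYP-D3(BJ)/def2-SVP in the gas phase was 25.6 kcal/mol too high.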